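A: The forecaster saw only the drawn structures, the list of bonds that change, the level and the medium. It saw no geometry of the saddle point and no energy. The starting material is `[H]/N=[C:1]1/C[N:5](C)[CH:2]1[CH:7]=[C:4]=[O:3]`, a four-membered ring that holds N5, C2 and the imine carbon C1, with a ketene arm on C2 through C7.

B: And the product?

A: `[H]/N=[C:1]1/C[N:5](C)[CH:2]=[CH:7][C:4]1=[O:3]`, a six-membered ring. C1-C2 breaks and C4-C1 forms. C1 moves from C2 to the ketene carbon C4, and the drawing shows C2-C7 as a double bond at the end, while C4-C7 drops from a double to a single bond.

B: How did the forecaster get from that to a barrier?

A: The forecaster reasoned that a plain shift of carbon across three atoms would be unfavourable, so it expected the transition state to lean on charge separation. It thought that the electron pair of the stretching bond could stay with C1 and, mistakenly, that this pair could spread onto the imine nitrogen, when in fact it would lie in the plane of the imine, out of conjugation with the π bond. The positive charge left on C2 was expected to be taken up by the lone pair of N5. The forecaster judged C4 an easy partner for the incoming C1. From all this it guessed a barrier below that of an unassisted carbon shift.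

B: And the geometry?

A: The forecaster pictured the old bond as already stretched, while the new bond should still be the longer of the two. It argued that the ketene carbon would be approached without much bending. The forecaster concluded that breaking and making would both be partly advanced, and that the transition state should sit midway.

B: Then to the optimised saddle point. What does it look like?

A: Four of the six labelled atoms form a ring there, and the structure has a single imaginary frequency of 494i cm-1. The new contact appears as C4-C1 measuring 2.43 Å at the transition state. The forecast of 2.30 Å for C4-C1 was 0.13 Å too short, which counts as a hit.

B: What of the bond that opens?

A: The calculation finds C1-C2 measuring 2.24 Å, against C1-C2 measuring 1.54 Å at the reactant end of the path. On that distance, the blind forecast of 2.10 Å for C1-C2 at the transition state was 0.14 Å too short, which counts as a hit.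

B: Lengths are one gauge. How far have the bonds come in bond order?

A: A convention to begin with: by bond order is meant the Wiberg bond order in the IAO basis, by charge the IAO charge, at B3LYP-D3(BJ)/def2-SVP. On that scale C4-C1 stands at 14% of its change in bond order at the transition state, and C1-C2 stands at 57% of its change in bond order. The two forming and breaking bonds have made 36% of their change in bond order on average.

B: Where does that place the saddle point along the path?

A: The blind forecast that the transition state would be central does not hold: this is an early transition state.

B: Which leaves the height. On what footing are the energies?

A: For the energies, what follows is electronic energy at ωB97M-V/def2-TZVP on geometries from B3LYP-D3(BJ)/def2-SVP in the gas phase wherever nothing else is named, with each barrier counted from the minimum at the reactant end of the path. The two ends of the path are separated by a reaction energy of -35.7 kcal/mol in electronic energy between the minima at the two ends of the path at ωB97M-V/def2-TZVP//B3LYP-D3(BJ)/def2-SVP in the gas phase.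

B: And the climb itself?

A: The computed profile has a barrier in electronic energy above the minimum at the reactant end of the path at ωB97M-V/def2-TZVP//B3LYP-D3(BJ)/def2-SVP in the gas phase that comes to 49.9 kcal/mol. As for the height, the blind forecast of 19.0 kcal/mol for the barrier in electronic energy above the minimum at the reactant end of the path at ωB97M-V/def2-TZVP//B3LYP-D3(BJ)/def2-SVP in the gas phase was 30.9 kcal/mol too low.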